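Which groups sit on the reacting atoms? The step is drawn as `FC(F)(F)[C:2]1=[C:8](C(F)(F)F)[C@@:4]2(c3ccc(Br)cc3)O[C@@H:9]1[CH:6]=[CH:1]2>>FC(F)(F)[C:2]#[C:8]C(F)(F)F.Brc1ccc(-[c:4]2o[cH:9][cH:6][cH:1]2)cc1`. C2 and C8 each carry a trifluoromethyl group, C4 carries a bromophenyl group with the bromine para to its point of attachment, and C9 carries a hydrogen. The step drawn here, read from left to right, is a retro-Diels-Alder loss of an alkyne from a 7-oxanorbornadiene to a furan.

What is the molecule on the left? It is a single bicyclic compound. Its six-membered carbon ring runs through C2, C8, C4, C1, C6 and C9, and a bridging oxygen links C4 to C9. This ring holds two double bonds, C2-C8 and C1-C6.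

What stands on the right? There are two separate molecules. One is the alkyne, with C2 and C8 as its triple-bonded carbons and a trifluoromethyl group on each end. The other is the furan, a five-membered ring of oxygen, C4, C1, C6 and C9, in which C4 and C9 are the two carbons next to the oxygen.

Which bonds are gone, and which are new? Two bonds break, C4-C8 and C9-C2. Each of them joins a carbon bearing a trifluoromethyl group to a carbon bonded to the bridging oxygen. No new bond joins atoms that were apart in the reactant.

How do the bonds between atoms still joined differ across the arrow? C2-C8, a double bond on the left, is a triple bond on the right. C4-C1 and C6-C9 each rise to a double bond, and C1-C6 drops to a single bond.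

The geometries come from B3LYP-D3(BJ)/def2-SVP and stay the same at both levels; each reaction energy is taken between the separate, relaxed molecules of the two sides; all energies are electronic energies in the gas phase. This step's reaction energy is 8.9 kcal/mol at B3LYP/def2-SVP and 19.9 kcal/mol at B3LYP-D3(BJ)/def2-SVP; that is a shift of +11.0 kcal/mol. For this class (242 counted steps), the same change of level shifts the reaction energy by +7.0 kcal/mol in the median, by +5.5 kcal/mol to +10.2 kcal/mol in eight of ten; this step, one of those counted, lies over that span. Given a further step of the class, the class's rule gives that step's reaction energy at B3LYP-D3(BJ)/def2-SVP as the one at B3LYP/def2-SVP plus 7.0 kcal/mol, usually to within 3.2 kcal/mol, that span's farthest reach from its median; the margin tells how well the one level can stand in for the other in this class, not how accurate either is. This step by the rule: 8.9 kcal/mol plus 7.0 kcal/mol comes to 15.9 kcal/mol, where B3LYP-D3(BJ)/def2-SVP gives 19.9 kcal/mol, 4.0 kcal/mol away, outside the margin.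

How often such an estimate holds was counted on some computed cases of the class; for further cases it may hold less often.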